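The sulfine `CC(C)/[CH:6]=[S+:1]/[O-:5]` carries an isopropyl group and one hydrogen on C6, the carbon of its C6-S1 double bond. S1 bears the formal positive charge, O5 bears the formal negative charge, and S1-O5 is drawn as a single bond. The alkene `C/[CH:7]=[CH:3]/C(F)(F)F` has a C7-C3 double bond drawn trans: C7 carries a methyl group and one hydrogen, and C3 carries a trifluoromethyl group and one hydrogen. The three fluorines all stand on the carbon attached to C3. The reaction as drawn is `CC(C)/[CH:6]=[S+:1]/[O-:5].C/[CH:7]=[CH:3]/C(F)(F)F>>CC(C)[C@H:6]1[S:1][O:5][C@H:3](C(F)(F)F)[C@H:7]1C`. As drawn, from left to right, this step is a 1,3-dipolar cycloaddition of a sulfine (a thiocarbonyl oxide) to an alkene.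

Two bonds form in this step, C6-C7 and O5-C3. The carbon end of the sulfine, C6, joins C7, the alkene carbon with the methyl group. The oxygen end, O5, joins C3, the alkene carbon with the trifluoromethyl group. C6-S1 drops to a single bond, and C7-C3 drops to a single bond. S1-O5 is drawn single on both sides of the arrow. The transition state is of the endo kind, and in it the reacting atoms C6, S1, O5, C3 and C7 form a ring of five atoms. Endo and exo go by the alkene's methyl group here, and not by its trifluoromethyl group.

The product `CC(C)[C@H:6]1[S:1][O:5][C@H:3](C(F)(F)F)[C@H:7]1C` is a neutral, saturated five-membered ring with sulfur and oxygen as neighbours. C6 now bears the isopropyl group and S1, C7 bears the methyl group, and C3 bears the trifluoromethyl group and O5. All three ring carbons are drawn with a defined configuration.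

The geometries come from B3LYP-D3(BJ)/def2-SVP; the barriers, electronic energies in the gas phase, count from the separated molecules. From M06-2X/def2-TZVP to ωB97M-V/def2-TZVP this step's barrier goes from 21.3 kcal/mol to 21.7 kcal/mol: by +0.4 kcal/mol. Over 423 steps of the class, computed alike, that change has a median of +0.3 kcal/mol; its middle eight tenths run from -0.3 kcal/mol to +0.8 kcal/mol: this step lies inside that span. A small median move, +0.3 kcal/mol: on a next step of this class computed alike allow for 0.6 kcal/mol around the barrier at M06-2X/def2-TZVP with the median added: so near the sum came to the barrier at ωB97M-V/def2-TZVP in eight of ten or more of these steps. For this step the sum is 21.6 kcal/mol and the barrier at ωB97M-V/def2-TZVP 21.7 kcal/mol: 0.1 kcal/mol apart, within the allowance.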